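Take the step `C[CH:9](C)[CH2:3][N+:6](C)(C)[O-:8]>>C[C:9](C)=[CH2:3].C[N:6](C)[OH:8]`: you have to make H9-O8 and break H9-C9 and C3-N6. As drawn, from left to right, this step is a Cope elimination. What do you have on the left? One molecule, `C[CH:9](C)[CH2:3][N+:6](C)(C)[O-:8]`, with a formal positive charge on N6 and a formal negative charge on O8. C3 is a methylene group, and it holds the bond to N6 that you break. What sits at the other reacting atoms? C9 carries H9 and two methyl groups, and N6 carries two methyl groups. And on the right? Two molecules. One is `[CH2:3]=[C:9](C)C`, an alkene in which C9-C3 rises to a double bond. The other is `C[N:6](C)[OH:8]`, a hydroxylamine with the former H9 on O8 and no formal charge on N6 or O8. How many atoms does each reacting centre hold? N6 holds four on the left and three on the right, C9 holds four and then three, and O8 holds one and then two. Everything here is at B3LYP-D3(BJ)/def2-SVP in the gas phase, the geometries and harmonic frequencies too; in this class one molecule becomes two; a reaction energy here is the product side's energy less the reactant side's, taken between the separate, relaxed molecules of the two sides. The electronic reaction energy of this step, 2.3 kcal/mol, becomes -2.0 kcal/mol with zero-point energy: the correction amounts to -4.3 kcal/mol. Every vibration keeps some energy even at absolute zero, its zero-point energy; where one molecule splits, some of its vibrations turn into translation and rotation of the two parts, which takes from the product side's zero-point energy. Across all classes, over 8,144 computed steps in which one molecule becomes two (none larger than 24 non-hydrogen atoms), the median correction is -3.8 kcal/mol, four in five from -5.0 kcal/mol to -2.4 kcal/mol; so a step of no known class is estimated by its electronic reaction energy less 3.8 kcal/mol, with 1.4 kcal/mol as the margin. -4.0 kcal/mol is the median correction of 66 counted steps of this one class; four in five of them lie from -4.3 kcal/mol to -3.6 kcal/mol; the step told here stands at the lower end of that range. For a further step of the class: take 4.0 kcal/mol off its electronic reaction energy to obtain the one with zero-point energy; margin 0.4 kcal/mol (how far that range reaches from its median); the two margins come from how far the corrections scatter; the error of the level itself is in neither. For this step the count of molecules alone leads to -1.5 kcal/mol, the calculation to -2.0 kcal/mol: a gap of 0.5 kcal/mol, inside the count's margin of 1.4 kcal/mol. The class's rule, worked likewise: 2.3 kcal/mol less 4.0 kcal/mol gives -1.7 kcal/mol, 0.3 kcal/mol from the computed -2.0 kcal/mol, inside the class's margin of 0.4 kcal/mol; the nearer estimate is the class's.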